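Groups first. In `C(C)(N1N=C(Nc2sc3cc(C)ccc3n2)C[C@H]1c1[c:2]c(OC[CH:9]=[CH2:7])c(cc1)OC)=O>>N1=C(Nc2sc3cc(ccc3n2)C)C[C@H](N1C(=O)C)c1ccc(c2[c:2]1[CH2:7][CH:9]CO2)OC`, C2 is the ring carbon drawn with the open valence. One neighbour of C2 carries a five-membered ring with two nitrogens, and that ring bears an acetyl group. The other neighbour carries an oxygen, which holds the allyl group, and the ring carbon beyond that oxygen has a methoxy group. In the allyl group, C9 carries one hydrogen and is bonded to the methylene on oxygen. C7 is the outer methylene, bonded only to C9.

Read left to right, the step is a six-membered ring closure by an aryl radical on an allyl group.

Now the bonds as drawn. C7-C2 forms and no bond breaks. C7-C9 drops to a single bond, and the open valence sits on C9 in the product.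

Three questions to work through. How long is C7-C9 in the reactant? How far apart are C7 and C2 in the transition state, and what has happened to C7-C9 there? What is the barrier, and where does the energy finish?

Taking the alkene, the calculation shows C7-C9 of length 1.32 Å at the reactant end of the path. The optimised saddle geometry has a C7-C2 separation of 2.27 Å at the transition state, alongside C7-C9 at 1.35 Å in the transition structure. For the closed ring, the picture is C7-C2 at 1.51 Å at the path's end, with C7-C9 of length 1.49 Å at the path's product end.

On to the energies: numbers mean gas-phase electronic energy, measured from the reactant-side minimum. Behind both energies and geometries stands OrbMol v2 (a neural network potential). The closure has to clear a barrier of 9.0 kcal/mol. For the whole step, the energy balance is a reaction energy that comes to -32.8 kcal/mol between the path's two minima. The barrier is that of a single starting conformer. The potential imitates ωB97M-V in def2-TZVPD.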